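`N#CC[CH:10]=[CH2:6].Fc1c(F)c(F)c([C:5](=[O:4])[O:3][OH:8])c(F)c1F>>N#CC[C@@H:10]1[CH2:6][O:8]1.Fc1c(F)c(F)c([C:5]([OH:4])=[O:3])c(F)c1F`

`N#CC[CH:10]=[CH2:6].C1CCC([C:5](=[O:4])[O:3][OH:8])C1>>N#CC[C@@H:10]1[CH2:6][O:8]1.C1CCC([C:5]([OH:4])=[O:3])C1`

One class holds both reactions shown: taken from left to right as drawn, either one is an epoxidation of an alkene by a peracid (the Prilezhaev reaction).

The pentafluorophenyl member and the cyclopentyl member have the same alkene on the left-hand side, `N#CC[CH:10]=[CH2:6]`, in which C10 carries a methylene group bearing the cyano group, and the same epoxide on the right-hand side, `N#CC[C@@H:10]1[CH2:6][O:8]1`. Alongside the alkene, each member has a peracid: C5 is double-bonded to O4 and single-bonded to O3, O3 is bonded to O8, and O8 carries H8. Alongside the epoxide, each member has a carboxylic acid, with the former H8 on O4. Three bonds form: C6-O8, C10-O8 and H8-O4. C6-O8 and C10-O8 close a ring of three atoms with C6 and C10 as its carbons. O8-O3 and O8-H8 break. C6-C10 drops to a single bond. C5-O4 drops to a single bond, and O3-C5 rises to a double bond. The one group that is changed is the group on C5: a benzene ring bearing five fluorine atoms in the pentafluorophenyl member, a saturated ring of five carbons in the cyclopentyl member. On the left-hand side this group sits on C5, an atom whose bonds to O3 and O4 change, and C5 and O3 separate it from O8. On the right-hand side it sits on C5 of the carboxylic acid, a molecule apart from the epoxide that holds C6, C10 and O8.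

Lower means more negative or less positive, and a lower member is named only where the two differ by more than 1.0 kcal/mol; right-hand side less left-hand side, taken between the separate, relaxed molecules of the two sides: that is either member's reaction energy; the same structures, those optimised in the gas phase, are used in both media; the four reaction energies are electronic energies, computed at B3LYP-D3(BJ)/def2-SVP. The reaction energies in the gas phase are -49.1 kcal/mol (the pentafluorophenyl member) and -47.1 kcal/mol (the cyclopentyl member); the pentafluorophenyl member's reaction energy is the lower of the two, by 2.0 kcal/mol. In a conductor-like polarizable continuum model of acetonitrile the pentafluorophenyl member shows a reaction energy of -52.1 kcal/mol, the cyclopentyl member one of -49.6 kcal/mol; the difference comes to 2.5 kcal/mol, and the lower value belongs to the pentafluorophenyl member. The difference, the cyclopentyl member's reaction energy less the pentafluorophenyl member's, is what a formal exchange would cost or give: the cyclopentyl member's reaction forwards together with the pentafluorophenyl member's backwards. On going from the gas phase to the conductor-like model of acetonitrile the reaction energy of the pentafluorophenyl member shifts by -3.0 kcal/mol, the one of the cyclopentyl member by -2.5 kcal/mol; that takes the difference from +2.0 kcal/mol to +2.5 kcal/mol: a change of 0.5 kcal/mol. For this class the count runs over 570 pairs, which draw on 412 reactions: the median sizes are 2.7 kcal/mol for the shift of a reaction energy and 0.3 kcal/mol for the change of a difference; in eight pairs out of ten the change stays at 0.8 kcal/mol or less; for the 314 pairs that can be ranked in the gas phase, the ranking in the conductor-like model of acetonitrile is the same in 288, reversed in none and too close to call in 26; this pair is part of that count. If the pair is a new one of this class, no correction is applied: the difference in the gas phase is taken over in the conductor-like model of acetonitrile, and eight times out of ten that misses by 0.8 kcal/mol or less; the ranking is kept in 288 of 314 ranked pairs; single reaction energies are shifted at least twice as much, 2.7 kcal/mol against 0.3 kcal/mol in the median; the 0.8 kcal/mol reflects how the differences scatter, not how accurate the continuum model is. Carried over unchanged, this pair's difference would be off by 0.5 kcal/mol, within the 0.8 kcal/mol allowed; and the pentafluorophenyl member keeps the lower reaction energy from the gas phase to the conductor-like model of acetonitrile.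

How often such an estimate holds was counted on some computed cases of the class; for further cases it may hold less often.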